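Notes to self, on one step. Start at the reactant end of the path, where no bond has begun to change and the two partners are still separate molecules: `[CH:9]#[N+:8][S-:4].C[C:6](C)=[CH:3]c1ccccc1F>>C[C:6]1(C)[CH:9]=[N:8][S:4][C@@H:3]1c1ccccc1F`. The step drawn here, read from left to right, is a 1,3-dipolar cycloaddition of a nitrile sulfide to an alkene.

The nitrile sulfide is a chain of three heavy atoms. C9 carries one hydrogen and a triple bond to N8, and N8 is singly bonded to S4. Formal charges as drawn: plus on N8, minus on S4. There is no substituent at all on this partner, only that one hydrogen on C9.

The alkene has its double bond between C6 and C3. C6 carries two methyl groups and no hydrogen. C3 carries one hydrogen and a phenyl ring. That ring has a fluorine on its ortho carbon, the ring carbon next to the one attached to C3. So the two alkene carbons are clearly different as drawn: one bears two alkyl groups, the other one aryl group and a hydrogen.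

Now the bonds. Two bonds form, and each joins one partner to the other. C9-C6 forms between the carbon end of the nitrile sulfide and the alkene carbon with the two methyl groups. S4-C3 forms between the sulfur end and the alkene carbon with the aryl ring. No bond breaks. C6-C3 drops to a single bond. C9-N8, a triple bond as drawn in the reactant, is a double bond in the product. The link between nitrogen and sulfur is single on both sides as drawn.

The product has a five-membered ring, running C6, C9, N8, S4, C3 and back to C6, with sulfur and nitrogen as neighbours. The formal charges are gone: every ring atom is neutral as drawn. C6 now bears its two methyl groups plus C9 and C3. C3 bears its hydrogen, the fluorinated aryl ring, S4 and C6, and it is drawn as a stereocentre. C9 keeps its hydrogen and is double-bonded to N8. The methyl groups and the fluorine take part in no bond change.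

Counted from the complex of the two partners, the energies are electronic, at B3LYP-D3(BJ)/def2-SVP in the gas phase; how far a bond has come is measured by the share made of its change in Wiberg bond order from end to end of the path. The barrier comes to 12.9 kcal/mol, the reaction energy to -37.2 kcal/mol. At the saddle point C9-C6 measures 2.19 Å (bond order 0.29) and S4-C3 measures 2.96 Å (bond order 0.20). 25%: so far, on the mean, the two forming bonds have come at the saddle point; over 410 steps of the class, computed alike, the median is 27%, and the middle eight tenths run from 22% to 32%: this step lies inside that span. Of these steps the half with a reaction energy of -33.6 kcal/mol or under has its saddle points at a median of 26%, the other half at 29%: in this class the bonds have come less far at the saddle points of the more downhill steps; this step is of the more downhill half. Three classes, computed alike and ordered by their median reaction energies, each with that median and, behind it, the median of how far the bonds have come at its saddle points: this step's own class, 410 steps: -33.6 kcal/mol, 27%; 68 steps of the kind a [2+2] cycloaddition of two ketenes to a cyclobutane-1,3-dione: -27.8 kcal/mol, 39%; 73 steps of the kind a 1,5-shift of an acyl group between the two oxygens of an enol ester of a 1,3-dicarbonyl compound: +0.3 kcal/mol, 50%. On a next step of this step's class allow for 5 points to either side of the class's median: eight of ten or more of its steps lie within that; less far the more downhill that next step is. On the same geometries the more reliable ωB97M-V/def2-TZVP gives this step a barrier of 17.8 kcal/mol and a reaction energy of -46.0 kcal/mol. At ωB97M-V/def2-TZVP the median reaction energy for this step's class would be about -44 kcal/mol in place of -33.6 kcal/mol.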